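`[Rh+2:1]<-1<-2<-3<-4(<-[c]5(C)[c-]4(C)[c]3(C)[c]1([c]25C)C)(<-[n:2]1c(-c2[cH:5]n(CCCCCC(=O)NO)nn2)ccc2ccccc21)[O:4]C(=[O:3])C`

The quinoline, the triazole and the long chain ending in a hydroxamic acid keep all their own bonds between heavy atoms on both sides of this step, and N2 of the quinoline stays on rhodium throughout. The triazole hangs on the quinoline carbon next to N2, and the chain sits on a triazole nitrogen.

The step is this: `[Rh+2:1]<-1<-2<-3<-4(<-[c]5(C)[c-]4(C)[c]3(C)[c]1([c]25C)C)(<-[n:2]1c(-c2[cH:5]n(CCCCCC(=O)NO)nn2)ccc2ccccc21)[O:4]C(=[O:3])C>>[Rh+2:1]<-1<-2<-3<-4<-5(<-[c]6([c]1(C)[c]4([c-]3([c]26C)C)C)C)(<-[O:4]=C(C)[OH:3])[c:5]1n(nnc1-c1[n:2]5c2c(cc1)cccc2)CCCCCC(NO)=O`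

What happens here is a metalation of an aromatic carbon by rhodium, with the proton passed to a bound carboxylate. Arrows in the drawing mark ligand atoms that lend electrons to the metal, and neighbouring carbons with arrows are held side-on as one unit. Geometries and energies stem from OrbMol v2, which is a neural network potential. The ligands on Rh1 at the start include pentamethylcyclopentadienyl and acetate. Alongside these, the quinoline holds the metal through N2. The complex bears a single positive charge, with no counterion.

As drawn, Rh1-C5 and H5-O3 form, and C5-H5 breaks. Here C5 is the triazole carbon that carries H5, and it lies beside the carbon bearing the quinoline. O4 is the acetate oxygen on the metal, and O3 is its partner, free at the start. In the end form, O3 carries the former H5, the carbon between them now has its double bond to O4, and the acetate has become acetic acid, still held by rhodium through O4. A new ring has also appeared, running from rhodium through N2, the quinoline carbon beside it and the triazole carbon to C5.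

The drawing leaves several things open. How far does C5 stand from rhodium before the step begins? The drawing omits it, but at the start C5 is in contact with Rh1. Rh1-C5 goes from 2.60 Å in the reactant form to 2.26 Å at the saddle and to 2.03 Å in the product form.

Is H5 shared between C5 and O3 at the top of the path, and along what line does it travel? C5-H5 moves from 1.08 Å in the reactant form to 1.34 Å at the saddle point, while H5-O3 is 1.28 Å at the transition state and 0.98 Å in the product form. At the saddle point the angle C5-H5-O3 comes to 171°.

What happens to the other contacts on the metal while H5 crosses over? At the transition state Rh1-O4 stands at 2.11 Å; it is 2.07 Å in the reactant form and 2.18 Å in the product form. Rh1-N2 comes to 2.15 Å in the transition state, against 2.15 Å in the reactant form and 2.16 Å in the product form. At the transition state the angle N2-Rh1-C5 is 77°, in the product form 77°. The angle O4-Rh1-C5 is 97° at the transition state.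

What does the step cost, and what does it return? OrbMol v2 approximates ωB97M-V/def2-TZVPD; a small network taught at that level on similar steps corrected its electronic energies. The electronic energies hold no zero-point energy, while a hydrogen moves in this step. Gas-phase electronic energy is meant, measured from the starting form. The path passes over a barrier that comes to 7.9 kcal/mol. The path began from one starting conformer. The barrier is counted from the form with one free carboxylate arm, not from the chelate. The end lies 4.0 kcal/mol below the start. The product form faces a return barrier of 11.9 kcal/mol. Just this step of the cycle was calculated.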